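Question: how high is the barrier for the ring closure of `[CH2:9]=[CH:3]/[CH:4]=[CH:2]/OC` with `O=C/[CH:1]=[CH:7]/C(F)(F)F` to `CO[C@H]1C=CC[C@@H](C=O)[C@@H]1C(F)(F)F`, and what does that number depend on?

As drawn, C2 carries the methoxy group and C9 is the unsubstituted methylene end of the four-carbon chain. In the other molecule C1 bears the aldehyde group and C7 the trifluoromethyl group. The new bonds C9-C1 and C2-C7 form, so a six-membered ring closes, and in the product the methoxy and trifluoromethyl groups stand on neighbouring ring carbons.

The forecaster reasoned that the methoxy group pushes electron density toward C9. It thought that the better partner for C9 would be the carbon beta to the aldehyde, so the pairing drawn should cost something extra. The forecaster judged that both substituents should still ease the addition compared with an unsubstituted pair. For the reaction energy it reasoned that two pi bonds traded for two sigma bonds should release much energy, trimmed by the conjugation that would be lost and by the adjacent substituents.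

For the energies, the level is ωB97M-V/def2-TZVP//B3LYP-D3(BJ)/def2-SVP in the gas phase and the energies are given in electronic energy, unless something else is named; a barrier is counted from the separated molecules. The saddle point, endo with a ring of six reacting atoms, lies at a barrier in electronic energy above the separated molecules at ωB97M-V/def2-TZVP//B3LYP-D3(BJ)/def2-SVP in the gas phase that comes to 15.3 kcal/mol. On the height of this climb, the blind forecast of 20.0 kcal/mol for the barrier in electronic energy above the separated molecules at ωB97M-V/def2-TZVP//B3LYP-D3(BJ)/def2-SVP in the gas phase was 4.7 kcal/mol too high. Across the whole step the calculation finds a reaction energy of -43.3 kcal/mol in electronic energy between the separate, relaxed molecules of the two sides at ωB97M-V/def2-TZVP//B3LYP-D3(BJ)/def2-SVP in the gas phase. The blind forecast of -35.0 kcal/mol for the reaction energy in electronic energy between the separate, relaxed molecules of the two sides at ωB97M-V/def2-TZVP//B3LYP-D3(BJ)/def2-SVP in the gas phase was 8.3 kcal/mol too high.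

Now the kind of energy. With the vibrations included, going from electronic energy to electronic energy with zero-point energy at B3LYP-D3(BJ)/def2-SVP in the gas phase raises the barrier, counted from the separated molecules, by 1.8 kcal/mol. For the next kind, going from electronic energy to enthalpy at B3LYP-D3(BJ)/def2-SVP in the gas phase moves the barrier, counted from the separated molecules, by 0.9 kcal/mol, which counts as about the same. The free energy comes next: going from electronic energy to free energy (harmonic, 1 atm) at B3LYP-D3(BJ)/def2-SVP in the gas phase raises the barrier, counted from the separated molecules, by 15.7 kcal/mol. The standard state of a free energy fixes the concentration or pressure to which every species is referred, for dissolved species one mole per litre. On that reference the same saddle point has a barrier in free energy (harmonic, 1 M) above the separated molecules at ωB97M-V/def2-TZVP//B3LYP-D3(BJ)/def2-SVP in the gas phase that comes to 29.2 kcal/mol. Treating the low modes after Grimme gives a barrier in free energy (low modes after Grimme, 1 M) above the separated molecules at ωB97M-V/def2-TZVP//B3LYP-D3(BJ)/def2-SVP in the gas phase that comes to 29.9 kcal/mol.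

Finally the starting point of the count. Taken from the complex, the computed value is a barrier in electronic energy above the complex of the two partners at ωB97M-V/def2-TZVP//B3LYP-D3(BJ)/def2-SVP in the gas phase that comes to 17.9 kcal/mol.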